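`CC[CH:6]=[N+:7]=[N-:2].COC(=O)C[C:8]#[CH:3]>>CC[C@@H:6]1[N:7]=[N:2][CH:3]=[C:8]1CC(=O)OC`

`COC(=O)[CH:6]=[N+:7]=[N-:2].COC(=O)C[C:8]#[CH:3]>>COC(=O)C[C:8]1=[CH:3][N:2]=[N:7][C@@H:6]1C(=O)OC`

The two reactions shown share their class: either one, taken from left to right as drawn, is a 1,3-dipolar cycloaddition of a diazo compound to an alkyne.

In the ethyl member and the methoxycarbonyl member alike, the left-hand side holds the same alkyne, `[CH:3]#[C:8]CC(=O)OC`. Its triple bond joins C8 to the terminal carbon C3, and C8 carries a methylene group attached to a methyl ester. Beside it stands a diazo compound with the chain C6, N7, N2, in which N7 bears a formal positive charge and the terminal N2 a formal negative charge. The right-hand side of each reaction is one neutral molecule containing a five-membered ring of C6, N7, N2, C3 and C8. Two bonds are new there: C6-C8 forms, and N2-C3 forms. No connection between labelled atoms is gone, but C6-N7 drops to a single bond, and C8-C3, a triple bond on the left, is a double bond on the right. The one group that is changed sits on C6: an ethyl group in the ethyl member, a methoxycarbonyl group in the methoxycarbonyl member. On the left-hand side it stands on the carbon end of the diazo chain. On the right-hand side it stands on the ring carbon bonded to N7 and C8. On both sides, then, it sits directly on an atom whose bonds change.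

Reaction energies are ranked with their signs, the more negative being the lower, and not ranked at 1.0 kcal/mol or less apart; structures are not part of the comparison: reactants and products are those optimised at B3LYP-D3(BJ)/def2-SVP for both levels; the four reaction energies are electronic energies, computed for the gas phase; either member's reaction energy is a difference between the separate, relaxed molecules of the two sides: right-hand side less left-hand side.

The reaction energies at B3LYP/def2-SVP are -51.9 kcal/mol (the ethyl member) and -43.1 kcal/mol (the methoxycarbonyl member); the two differ by 8.8 kcal/mol, with the ethyl member the lower.

At B3LYP-D3(BJ)/def2-SVP the reaction energy of the ethyl member is -59.9 kcal/mol and that of the methoxycarbonyl member -50.3 kcal/mol: a difference of 9.6 kcal/mol, and the ethyl member lies lower.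

Run the methoxycarbonyl member's reaction forwards and the ethyl member's backwards, on paper: the energy of that exchange is the methoxycarbonyl member's reaction energy less the ethyl member's.

Putting B3LYP-D3(BJ)/def2-SVP in place of B3LYP/def2-SVP shifts the ethyl member's reaction energy by -8.0 kcal/mol and the methoxycarbonyl member's by -7.2 kcal/mol; that takes the difference from +8.8 kcal/mol to +9.6 kcal/mol: a change of 0.8 kcal/mol.

From 315 reactions of this class 329 pairs were formed and counted: one reaction energy shifts by 6.8 kcal/mol and a pair's difference by 0.7 kcal/mol (median sizes); in eight pairs out of ten the difference changes by 1.7 kcal/mol at most; a lower member can be named at B3LYP/def2-SVP in 241 pairs: at B3LYP-D3(BJ)/def2-SVP the same member is lower in 218, the other in 5, and the call is too close in 18; this pair is part of that count.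

If a further pair from the class is to be judged, take the difference at B3LYP-D3(BJ)/def2-SVP to be its value at B3LYP/def2-SVP: within 1.7 kcal/mol of that value eight times out of ten; the lower member stays the lower in 218 of 241 pairs that can be ranked; one reaction energy alone shifts by 6.8 kcal/mol in the median, at least double the 0.7 kcal/mol of a difference; what is measured is the change of level, not the error of either level.

For this pair the rule is off by 0.8 kcal/mol, a miss within the 1.7 kcal/mol that covers eight pairs in ten; the ethyl member stays the lower member, at B3LYP/def2-SVP and at B3LYP-D3(BJ)/def2-SVP.

How often such an estimate holds was counted on some computed cases of the class; for further cases it may hold less often.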